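How far along its path does the saddle point of this step lie, and where does that place the step among the others of its class?

In the reaction as drawn, `c1c[c:5]([N:7]=[N+:1]=[N-:6])[n:8]cc1C1CC1>>c1c[c:5]2[n:7][n:1][n:6][n:8]2cc1C1CC1`, the azide chain sits on C5 of a pyridine ring, bound through N7, and the ring nitrogen N8 stands directly next to C5. As drawn, from left to right, this step is an azide-tetrazole ring closure.

The molecule on the left holds one six-membered ring of five carbons and one nitrogen, and N8 is that nitrogen. N8 bears no substituent. Its two neighbours are C5 and a ring carbon that carries hydrogen. C5 has three neighbours: N8, N7 and a second ring carbon that carries hydrogen. From N7 the chain runs through N1 to N6, and N6 is bonded to N1 alone. As drawn, N1 carries a formal positive charge and N6 a formal negative charge, while N7 carries none.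

The only other substituent is a cyclopropyl group. It sits on a ring carbon two bonds from N8 and three bonds from C5 by either way round the ring. The carbon between it and N8 bears hydrogen, so the cyclopropyl group stands on no reacting atom and on no direct neighbour of C5 or N8.

The molecule on the right has the same atoms. The six-membered ring is still there, with the cyclopropyl group on the same carbon. What is new is the link between the chain end and the ring nitrogen: N8-N6 forms, and this is the one new bond of the step. No bond breaks, and no atom enters or leaves. With N6 bonded to N8, a five-membered ring closes through C5, N7, N1, N6 and N8. It holds one carbon and four nitrogens, and it shares the atoms C5 and N8 with the six-membered ring. N8 now has three neighbours, all of them ring atoms, and the drawn product carries no formal charges. C5-N7 and N1-N6, both bonds of the open chain on the left, are bonds of the new ring on the right.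

Counted from the minimum at the reactant end of the path, the energies are electronic, at B3LYP-D3(BJ)/def2-SVP in the gas phase; how far a bond has come is measured by the share made of its change in Wiberg bond order from end to end of the path. The step has a barrier of 20.7 kcal/mol and a reaction energy of +1.3 kcal/mol. At the saddle point N8-N6 measures 1.98 Å (bond order 0.45). The forming bond has come 37% of its way at the saddle point; the 382 steps of its class computed alike show a median of 36%, eight of ten between 23% and 39%: this step lies inside that span. Of these steps the half with a reaction energy of +0.9 kcal/mol or under has its saddle points at a median of 25%, the other half at 38%: in this class the bonds have come less far at the saddle points of the steps with the lower reaction energies; this step is of the half with the higher reaction energies. Beside two other classes computed alike, from the most downhill on, each with its median reaction energy and the median of how far the bonds have come at its saddle points: 57 steps of the kind a 1,3-dipolar cycloaddition of an azomethine imine to an alkyne: -58.7 kcal/mol, 24%; 43 steps of the kind a retro-Diels-Alder loss of an alkene from a bicyclooctadiene to an arene: -10.3 kcal/mol, 50%; this step's own class, 382 steps: +0.9 kcal/mol, 36%. B3LYP-D3(BJ)/def2-SVP puts this step's reaction energy too high: on the same geometries ωB97M-V/def2-TZVP gives -4.6 kcal/mol. In electronic energy the step is therefore downhill, not uphill. At ωB97M-V/def2-TZVP the median reaction energy for this step's class would be about -5 kcal/mol in place of +0.9 kcal/mol, so over half of the steps counted for it are downhill, not uphill.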